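The forecaster thought first that the two drawn structures should say a great deal about this step. The step is drawn as `Fc1ccc(C[CH:1]=[O+:5][BH3-:9])cc1>>Fc1ccc(C[CH2:1][O:5][BH2:9])cc1`. As drawn, from left to right, this step is a hydride shift from boron to carbon in the Lewis adduct of a borane and a carbonyl compound.

What can be read off the drawing? On the left, O5 is bonded to B9 and doubly bonded to C1, and it bears a positive formal charge. B9 bears a negative formal charge and carries three hydrogens, H9 among them. C1 carries one further hydrogen and a methylene group, and that methylene links it to a para-fluorophenyl ring. On the right, the former H9 is bonded to C1, B9 keeps two hydrogens, O5 joins C1 and B9 through single bonds, and no formal charge remains. So H9-C1 forms, B9-H9 breaks, and C1-O5 drops to a single bond.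

How high should the climb be? The forecaster reasoned that boron on the oxygen should leave the carbonyl carbon quite electrophilic. It expected that carbon to be open to the approach of H9. It judged the compact cyclic arrangement of the atoms to be the main cost of the climb. The forecaster concluded that the barrier should stay below that of an uncatalyzed hydride transfer.

What should the transition state look like? The forecaster reasoned that trading a weak boron-hydrogen bond and a carbonyl pi bond for a carbon-hydrogen bond and a much stronger boron-oxygen bond should release a great deal of energy. It concluded that so strongly exergonic a step should have an early transition state. It expected B9-H9 to be only moderately stretched at that point, and it expected H9-C1 to be still long.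

What does the calculation make of the climb? Unless something else is named, an energy here is a free energy (harmonic, 1 M) at ωB97M-V/def2-TZVP on geometries from B3LYP-D3(BJ)/def2-SVP in the gas phase, and a barrier is counted from the reactant at its lowest located minimum. The climb comes out as a barrier of 12.5 kcal/mol in free energy (harmonic, 1 M) above the reactant at its lowest located minimum at ωB97M-V/def2-TZVP//B3LYP-D3(BJ)/def2-SVP in the gas phase. The blind forecast of 13.0 kcal/mol for the barrier in free energy (harmonic, 1 M) above the reactant at its lowest located minimum at ωB97M-V/def2-TZVP//B3LYP-D3(BJ)/def2-SVP in the gas phase came out 0.5 kcal/mol too high, which counts as a hit.

And the other side of the path? The calculation arrives at a reaction energy in free energy (harmonic, 1 M) between the separate, relaxed molecules of the two sides at ωB97M-V/def2-TZVP//B3LYP-D3(BJ)/def2-SVP in the gas phase that comes to -36.6 kcal/mol.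

Where does H9 stand at the saddle point? In the product C1 carries the former H9, with an H9-C1 distance of 1.10 Å at the product end of the path. The optimised saddle point has an H9-C1 distance of 2.11 Å at the transition state. The forecast of 1.50 Å for H9-C1 came out 0.61 Å too short.

And the bond that H9 leaves? The path opens with a B9-H9 distance of 1.22 Å at the reactant end of the path. The saddle point has a B9-H9 distance of 1.24 Å at the transition state. The forecast of 1.36 Å for B9-H9 came out 0.12 Å too long.

What motion carries the system across? The saddle point has a single imaginary frequency of 255i cm-1. H9-C1 makes up 99% of the stretching of the two forming and breaking bonds in the imaginary mode, and B9-H9 makes up 1% of the stretching of the two forming and breaking bonds in the imaginary mode.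

Charges and bond orders come next. By bond order is meant the Wiberg bond order in the IAO basis, by charge the IAO charge, at B3LYP-D3(BJ)/def2-SVP. For C1 the path shows a charge of 0.29 e on C1 at the reactant end of the path and then a charge of 0.33 e on C1 at the transition state. For B9 it shows a charge of -0.25 e on B9 at the reactant end of the path and then a charge of -0.20 e on B9 at the transition state.

How far have the bonds come at the saddle point? The structure there shows an H9-C1 bond order of 0.06 and a B9-H9 bond order of 0.88. Beside them stand a C1-O5 bond order of 1.55 and a B9-O5 bond order of 0.54. H9-C1 has covered 3% of the way to its product bond order, and B9-H9 has covered 8% of the way to its product bond order. On average the two forming and breaking bonds stand at 6% of their change in bond order. The blind forecast that the transition state would be early holds: the saddle point is early.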